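The frontier orbital energies of the two molecules in `CC(=O)[N-:7]/[N+:2](C)=[N:8]/C.C[C:1]#[C:6]C(F)F>>CC(=O)[N:7]1[N:2](C)[N:8](C)[C:1](C)=[C:6]1C(F)F` are the place to begin this case. Partner A is `C/[N:8]=[N+:2](\C)[N-:7]C(C)=O`, which bears N2, N7 and N8, and partner B is `C[C:1]#[C:6]C(F)F`, which bears C1 and C6. Partner A has the HOMO of partner A at -6.4 eV at B3LYP-D3(BJ)/def2-SVP and the LUMO of partner A at -1.7 eV at B3LYP-D3(BJ)/def2-SVP; partner B has the HOMO of partner B at -7.8 eV at B3LYP-D3(BJ)/def2-SVP and the LUMO of partner B at 0.2 eV at B3LYP-D3(BJ)/def2-SVP. Two pairings of an occupied orbital with an empty one are open here. Which of them has the closer energies? The gap from the HOMO of partner B to the LUMO of partner A at B3LYP-D3(BJ)/def2-SVP, 6.1 eV, is smaller than the gap from the HOMO of partner A to the LUMO of partner B at B3LYP-D3(BJ)/def2-SVP, 6.6 eV. Whether charge actually passes between the partners is a separate question, and it belongs at the saddle point.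

As drawn, from left to right, this step is a 1,3-dipolar cycloaddition of an azimine to an alkyne.

The drawn structures say what has to change. In partner A, N7 carries the acetyl group and a formal negative charge, N2 carries a methyl group and a formal positive charge, and N8 carries a methyl group and is drawn double to N2. In partner B, the triple bond joins C1, which bears a methyl group, to C6, which bears the difluoromethyl group. The drawn product holds a five-membered ring of three nitrogens and two carbons. N8-C1 forms, N7-C6 forms, N8-N2 drops to a single bond, and C1-C6 is drawn double on the right-hand side. The two ends of the triple bond bear different groups, and so do the two outer nitrogens. How far has each new bond come at the saddle point? Does one of them stand further along than the other? And where between reactant and product does this point lie?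

The saddle point shows 2.20 Å for N8-C1 and 2.16 Å for N7-C6 at the transition state. The same two bonds end with N8-C1 measuring 1.40 Å at the product end of the path and N7-C6 measuring 1.44 Å. The bond orders are of Wiberg's kind, in the IAO basis and the charges are IAO charges, at B3LYP-D3(BJ)/def2-SVP. In these terms the saddle point has an N8-C1 bond order of 0.31 at the transition state and an N7-C6 bond order of 0.29. N8-C1 has covered 28% of the way to its product bond order, and N7-C6 has covered 29% of the way to its product bond order. At the transition state, N7-C6 and N8-C1 are about equally far along. The bonds already present in the partners stand at an N8-N2 bond order of 1.33 at the transition state, a C1-C6 bond order of 2.42 and an N2-N7 bond order of 1.26. On average the two forming bonds stand at 28% of their change in bond order. The transition state is early, and along the path the bonds change in one stage.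

What of the charge on each partner? The saddle point carries a net charge of 0.02 e on partner A at the transition state and a net charge of -0.02 e on partner B at the transition state.

How high is the climb to this point? What follows is electronic energy at ωB97M-V/def2-TZVP on geometries from B3LYP-D3(BJ)/def2-SVP in the gas phase, with each barrier counted from the complex of the two partners, wherever nothing else is named. The calculation gives a barrier that comes to 17.2 kcal/mol above the complex of the two partners, in electronic energy at ωB97M-V/def2-TZVP//B3LYP-D3(BJ)/def2-SVP in the gas phase. Where does the step end? It closes with a reaction energy that comes to -53.5 kcal/mol between the minima at the two ends of the path, in electronic energy at ωB97M-V/def2-TZVP//B3LYP-D3(BJ)/def2-SVP in the gas phase.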